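In `C[Si](C)(C)[C:5]1=[CH:8][C:9](=[O:10])[C:2](=[O:3])[O:7]1` the trimethylsilyl group sits on C5, which is bonded to the ring oxygen O7 and joined by a double bond to C8. C8 bears a hydrogen and links to C9, the ketone carbon with O10. C2 carries O3 and stands between C9 and O7, so the ring has five atoms and two neighbouring carbonyl groups.

What has to happen to this ring? O7-C2 and C2-C9 break, and C2 leaves with O3 as carbon monoxide. What stays is the ketene `C[Si](C)(C)[C:5](=[O:7])[CH:8]=[C:9]=[O:10]`. O7-C5 rises to a double bond, C9-C8 rises to a double bond, and C8-C5 drops to a single bond. C5 ends up as a ketone carbon that keeps the silyl group.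

What should this cost? The forecaster reasoned that ring fragmentations expelling carbon monoxide from a dicarbonyl unit would need heat. It thought the strong triple bond of carbon monoxide would be a gain. It reasoned that the two lost sigma bonds and the sacrificed lactone character would be a cost. The reaction should then be slightly uphill in electronic energy.

How high is the saddle point? What follows is electronic energy at ωB97M-V/def2-TZVP on geometries from B3LYP-D3(BJ)/def2-SVP in the gas phase wherever nothing else is named, with each barrier counted from the reactant at its lowest located minimum. The departure of carbon monoxide from `C[Si](C)(C)C1=CC(=O)C(=O)O1` takes a barrier of 31.2 kcal/mol in electronic energy above the reactant at its lowest located minimum at ωB97M-V/def2-TZVP//B3LYP-D3(BJ)/def2-SVP in the gas phase. The blind forecast of 31.0 kcal/mol for the barrier in electronic energy above the reactant at its lowest located minimum at ωB97M-V/def2-TZVP//B3LYP-D3(BJ)/def2-SVP in the gas phase lies 0.2 kcal/mol under the calculated value and counts as a hit.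

And the balance between the two sides? The step comes with a reaction energy of 18.0 kcal/mol in electronic energy between the separate, relaxed molecules of the two sides at ωB97M-V/def2-TZVP//B3LYP-D3(BJ)/def2-SVP in the gas phase. The blind forecast of 6.0 kcal/mol for the reaction energy in electronic energy between the separate, relaxed molecules of the two sides at ωB97M-V/def2-TZVP//B3LYP-D3(BJ)/def2-SVP in the gas phase lies 12.0 kcal/mol under the calculated value.

Where does the count start? The path has a reactant end of its own, and from that end the calculation has a barrier of 31.2 kcal/mol in electronic energy above the minimum at the reactant end of the path at ωB97M-V/def2-TZVP//B3LYP-D3(BJ)/def2-SVP in the gas phase.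

What do other levels make of the same saddle point? With the saddle point and the minima on both sides kept as optimised at B3LYP-D3(BJ)/def2-SVP, the barrier in electronic energy above the reactant at its lowest located minimum in the gas phase comes to 29.7 kcal/mol at B3LYP-D3(BJ)/def2-SVP, 29.0 kcal/mol at B3LYP/6-31G(d), 26.8 kcal/mol at B3LYP-D3(BJ)/def2-TZVP, 33.3 kcal/mol at M06-2X/6-31G(d) and 31.2 kcal/mol at ωB97M-V/def2-TZVP. Now the shifts one at a time, with the geometry's own level as the reference. Set against B3LYP-D3(BJ)/def2-SVP, B3LYP/6-31G(d)//B3LYP-D3(BJ)/def2-SVP moves the barrier, counted from the reactant at its lowest located minimum, by 0.7 kcal/mol, which counts as about the same, both in electronic energy in the gas phase. Next, set against B3LYP-D3(BJ)/def2-SVP, B3LYP-D3(BJ)/def2-TZVP//B3LYP-D3(BJ)/def2-SVP lowers the barrier, counted from the reactant at its lowest located minimum, by 2.9 kcal/mol, both in electronic energy in the gas phase. Then, set against B3LYP-D3(BJ)/def2-SVP, M06-2X/6-31G(d)//B3LYP-D3(BJ)/def2-SVP raises the barrier, counted from the reactant at its lowest located minimum, by 3.7 kcal/mol, both in electronic energy in the gas phase.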